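`COC[C@:5](C)([CH2:9][CH:1]=[CH2:4])[CH:2]=[CH2:8]`

Six carbon atoms carry every change in this step: C5, C9, C1, C4, C8 and C2. In the reactant `COC[C@:5](C)([CH2:9][CH:1]=[CH2:4])[CH:2]=[CH2:8]` they make an open chain. C5 is the quaternary centre, bonded to a methyl group, a methoxymethyl group, the allyl arm through C9 and the vinyl arm through C2. The two ends of the chain are the methylene carbons C4 and C8.

What has to happen to reach `COC/[C:5](C)=[CH:2]/[CH2:8][CH2:4][CH:1]=[CH2:9]`? C4-C8 forms, joining the two chain ends, and C9-C5 breaks at the quaternary centre. C1-C9 rises to a double bond, and so does C5-C2. C4-C1 drops to a single bond, and so does C2-C8. The methyl and methoxymethyl groups stay on C5, which ends as one carbon of a trisubstituted alkene.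

What shape do the reacting atoms take at the saddle point? There they form a ring of six atoms, in a chair.

How high is this saddle point, and how does the number depend on the level at which the energy is evaluated? A convention is needed before any energy: the level is B3LYP-D3(BJ)/def2-SVP in the gas phase and the energies are given in electronic energy, unless something else is named; a barrier is counted from the reactant at its lowest located minimum. The saddle point and the minima on both sides were optimised at that level, and each other level is a single point on those structures.

What does a change to the second hybrid with its triple-zeta basis do? In the calculation, going from B3LYP-D3(BJ)/def2-SVP to PBE0-D3(BJ)/def2-TZVP//B3LYP-D3(BJ)/def2-SVP, in electronic energy in the gas phase, raises the barrier, counted from the reactant at its lowest located minimum, by 1.2 kcal/mol.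

Next comes the range-separated level with the same basis set as the geometries. Here going from B3LYP-D3(BJ)/def2-SVP to ωB97X-D/def2-SVP//B3LYP-D3(BJ)/def2-SVP, in electronic energy in the gas phase, raises the barrier, counted from the reactant at its lowest located minimum, by 6.8 kcal/mol.

And the same range-separated level with the Pople-type basis? For this one, going from B3LYP-D3(BJ)/def2-SVP to ωB97X-D/6-311+G(d,p)//B3LYP-D3(BJ)/def2-SVP, in electronic energy in the gas phase, raises the barrier, counted from the reactant at its lowest located minimum, by 6.9 kcal/mol.

Now the barriers themselves, in the same sequence of levels. The geometry's own level yields a barrier in electronic energy above the reactant at its lowest located minimum at B3LYP-D3(BJ)/def2-SVP in the gas phase that comes to 31.5 kcal/mol. The single points then give a barrier in electronic energy above the reactant at its lowest located minimum at PBE0-D3(BJ)/def2-TZVP//B3LYP-D3(BJ)/def2-SVP in the gas phase that comes to 32.7 kcal/mol. After it stands a barrier in electronic energy above the reactant at its lowest located minimum at ωB97X-D/def2-SVP//B3LYP-D3(BJ)/def2-SVP in the gas phase that comes to 38.4 kcal/mol. The remaining level returns a barrier in electronic energy above the reactant at its lowest located minimum at ωB97X-D/6-311+G(d,p)//B3LYP-D3(BJ)/def2-SVP in the gas phase that comes to 38.4 kcal/mol.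

Where does the product lie relative to the reactant? The computed answer starts with a reaction energy of -1.9 kcal/mol in electronic energy between the separate, relaxed molecules of the two sides at B3LYP-D3(BJ)/def2-SVP in the gas phase. The second level has a reaction energy of -3.0 kcal/mol in electronic energy between the separate, relaxed molecules of the two sides at PBE0-D3(BJ)/def2-TZVP//B3LYP-D3(BJ)/def2-SVP in the gas phase. The third shows a reaction energy of -1.7 kcal/mol in electronic energy between the separate, relaxed molecules of the two sides at ωB97X-D/def2-SVP//B3LYP-D3(BJ)/def2-SVP in the gas phase. The fourth closes the set with a reaction energy of -1.7 kcal/mol in electronic energy between the separate, relaxed molecules of the two sides at ωB97X-D/6-311+G(d,p)//B3LYP-D3(BJ)/def2-SVP in the gas phase.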